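`[H]/N=[CH:9]\[N:1](C)[C:4](N)=[C:7](C)C`

Read as drawn, the reacting atoms carry a methyl group on N1, an amino group on C4, two methyl groups on C7, and a hydrogen and an imine nitrogen on C9: `[H]/N=[CH:9]\[N:1](C)[C:4](N)=[C:7](C)C>>[H]/N=[CH:9]\[C:7](C)(C)/[C:4](N)=[N:1]/C`. A class means here the same pattern of bonds that form, break or change their order, between the same elements; its members are steps of two public data sets, computed anew. The reactant is one open-chain molecule with two double bonds, and neither side of the arrow holds a ring. N1 is a tertiary nitrogen, bonded to its methyl group, to C4 and to C9. C9 is an imine carbon: it bears one hydrogen, a double bond to a nitrogen that carries a hydrogen of its own, and the single bond to N1, and these atoms make up an amidine unit. C4 bears two nitrogens, N1 and the amino nitrogen, and a double bond to C7. C7, the other end of that double bond, bears its two methyl groups and no hydrogen. The step carries C9, with its hydrogen and its imine nitrogen, from N1 to C7. N1-C9 breaks and the new bond C7-C9 forms. In the same step N1-C4 rises to a double bond and C4-C7 drops to a single bond. No hydrogen changes its atom, and the double bond from C9 to its imine nitrogen stands on both sides of the arrow. At the saddle point the reacting atoms N1, C4, C7 and C9 form a ring of four atoms. New in the product is a carbon with four carbon neighbours: C7 holds its two methyl groups, C4 and C9. C4 now bears the amino group and the double bond to N1, which bears its methyl group, and these atoms make up a new amidine unit. Geometries from B3LYP-D3(BJ)/def2-SVP; on them electronic energies in the gas phase, barriers from the minimum at the reactant end of the path. +0.2 kcal/mol: by so much this step's barrier moves from B3LYP/def2-SVP, 47.6 kcal/mol, to B3LYP-D3(BJ)/def2-SVP, 47.8 kcal/mol. For that change the class's median is -0.1 kcal/mol over 196 steps computed alike; eight of ten lie between -1.3 kcal/mol and +0.7 kcal/mol; this step lies inside that span. The class's median move, -0.1 kcal/mol, is small: what counts on a next step of this class computed alike is the allowance: the barrier at B3LYP/def2-SVP with the median added came within 1.2 kcal/mol of the barrier at B3LYP-D3(BJ)/def2-SVP in eight of ten or more of these steps. For this step the sum is 47.5 kcal/mol and the barrier at B3LYP-D3(BJ)/def2-SVP 47.8 kcal/mol: 0.3 kcal/mol apart, within the allowance; without the median added the miss is 0.2 kcal/mol; this step is itself among the 196 steps counted.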